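What did the forecaster have in front of it? The structures, the list of bonds that change, the level and the medium. It had no number of the calculation. I put myself in the same seat and read the drawing.

The reactant is `C/[CH:2]=[CH:9]/[C:3](=[O:4])[NH2:5]`. The product is `C[C@H:2]([CH:9]=[C:3]=[O:4])[NH2:5]`. I follow the nitrogen. N5 sits on the carbonyl carbon C3. In the product it sits on C2, the carbon that bears the methyl group. So N5-C2 forms. C3-N5 breaks. C9 lies between C2 and C3. C9-C2 drops to a single bond. C3-C9 rises to a double bond. O4 stays on C3. I count the reacting atoms: N5, C3, C9, C2. That makes a ring of four atoms at the transition state. No other atom changes its partner.

Now the forecast. The forecaster reasoned that the nitrogen would have to pass over the middle carbon while holding on to both end carbons. It expected this to be costly. It argued that the amide would give up the sharing of the nitrogen lone pair with the carbonyl group on the way. It judged that a four-centre bridge across three carbons should be awkward to close. The forecaster thought that the methyl group and the nitrogen lone pair would help, but it expected that help to take away only a part of the cost. The barrier was therefore expected to be very high.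

On the position, the forecaster reasoned that the product should lie well above the amide. It inferred that the transition state would then look like the product. The old bond to nitrogen was expected to be stretched beyond a normal single bond. The new bond was expected to be advanced yet still longer than a finished one. The forecaster pictured a bridge that would look nearly symmetric, with the old bond expected to be slightly the shorter of the two.

I turn to the calculation. I start with the geometry. The amide begins with C3-N5 measuring 1.37 Å at the reactant end of the path. The saddle point then shows lengths of 1.94 Å for N5-C2 and 1.55 Å for C3-N5 at the transition state. At the other end the calculation gives N5-C2 measuring 1.46 Å at the product end of the path. The saddle point carries a single imaginary frequency of 608i cm-1. Which bond moves in that mode? In the calculation, of the stretching of the two forming and breaking bonds in the imaginary mode, N5-C2 makes up 91%.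

How far have the bonds changed? A convention comes in here: the charges are IAO charges and the bond orders are of Wiberg's kind, in the IAO basis, at B3LYP-D3(BJ)/def2-SVP. The calculation gives an N5-C2 bond order of 0.54 at the transition state and a C3-N5 bond order of 0.83. As a share of the change, N5-C2 has made 53% of its change in bond order, and C3-N5 has made 30% of its change in bond order. For the pair, on average the two forming and breaking bonds stand at 42% of their change in bond order. The carbon frame shows a C9-C2 bond order of 1.27 and a C3-C9 bond order of 1.34. As for the course of the path, the path has a single stage.

What about the charge on C2? The calculation gives -0.10 e on C2 at the reactant end of the path and 0.07 e on C2 at the transition state.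

Now I need energies. Again a convention: energies are given in electronic energy at ωB97M-V/def2-TZVP//B3LYP-D3(BJ)/def2-SVP in the gas phase, unless something else is named, and a barrier is counted from the minimum at the reactant end of the path. The calculation gives a barrier of 60.6 kcal/mol in electronic energy above the minimum at the reactant end of the path at ωB97M-V/def2-TZVP//B3LYP-D3(BJ)/def2-SVP in the gas phase. For the whole step it gives a reaction energy of 22.2 kcal/mol in electronic energy between the minima at the two ends of the path at ωB97M-V/def2-TZVP//B3LYP-D3(BJ)/def2-SVP in the gas phase.

I go through the guesses one at a time. On the height: the blind forecast of 62.0 kcal/mol for the barrier in electronic energy above the minimum at the reactant end of the path at ωB97M-V/def2-TZVP//B3LYP-D3(BJ)/def2-SVP in the gas phase came out 1.4 kcal/mol too high, which counts as a hit. On the new bond: the blind forecast of 2.05 Å for N5-C2 at the transition state came out 0.11 Å too long, which counts as a hit. On the old bond: the forecast of 1.95 Å for C3-N5 came out 0.40 Å too long. On the place of the saddle point along the path: the blind forecast that the transition state would be late does not hold: this is a central transition state.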